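`C/[CH:8]=[CH:4]/[CH:7]=[CH:6]/Cl.N#C/[CH:9]=[CH:3]/Cl`

Two bonds have to be made: C8-C3 forms and C6-C9 forms. None is broken outright. I start from the diene `C/[CH:8]=[CH:4]/[CH:7]=[CH:6]/Cl` and its partner `N#C/[CH:9]=[CH:3]/Cl`. C8 carries the methyl group. C6 carries a chlorine. On the other molecule C9 carries the cyano group and C3 carries a chlorine. I commit to the pairing: the methyl end goes to the chlorine-bearing carbon, the chlorine end goes to the cyano-bearing carbon.

Now the bookkeeping of the double bonds. C8-C4 drops to a single bond. C7-C6 drops to a single bond. C3-C9 drops to a single bond. C4-C7 rises to a double bond. The result is `C[C@H:8]1[CH:4]=[CH:7][C@@H:6](Cl)[C@@H:9](C#N)[C@@H:3]1Cl`, a cyclohexene with four stereocentres in a row.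

At the saddle point the reacting atoms form a ring of six atoms, and the approach is endo. The saddle point and the minima on both sides were optimised at B3LYP-D3(BJ)/def2-SVP in the gas phase. Every other level is a single point on those structures.

How high is the climb? And how much does the number depend on the level that is asked? I need a convention before any energy: barriers are counted from the separated molecules; unless something else is named they are given in electronic energy, in the gas phase, at B3LYP-D3(BJ)/def2-SVP.

I take the shifts one level at a time. I begin with the neighbour in name: going from B3LYP-D3(BJ)/def2-SVP to B3LYP/6-31G(d)//B3LYP-D3(BJ)/def2-SVP, in electronic energy in the gas phase, raises the barrier, counted from the separated molecules, by 13.2 kcal/mol. Next level: going from B3LYP-D3(BJ)/def2-SVP to PBE0-D3(BJ)/def2-SVP//B3LYP-D3(BJ)/def2-SVP, in electronic energy in the gas phase, lowers the barrier, counted from the separated molecules, by 1.6 kcal/mol. Then, going from B3LYP-D3(BJ)/def2-SVP to M06-2X/6-311+G(d,p)//B3LYP-D3(BJ)/def2-SVP, in electronic energy in the gas phase, raises the barrier, counted from the separated molecules, by 2.8 kcal/mol. To finish the round, going from B3LYP-D3(BJ)/def2-SVP to ωB97X-D/def2-TZVP//B3LYP-D3(BJ)/def2-SVP, in electronic energy in the gas phase, raises the barrier, counted from the separated molecules, by 9.2 kcal/mol.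

Now the barriers themselves, in the same order. The geometry's own level yields a 13.1 kcal/mol barrier in electronic energy above the separated molecules at B3LYP-D3(BJ)/def2-SVP in the gas phase. The single point next to it in name has a 26.3 kcal/mol barrier in electronic energy above the separated molecules at B3LYP/6-31G(d)//B3LYP-D3(BJ)/def2-SVP in the gas phase. After that I note an 11.5 kcal/mol barrier in electronic energy above the separated molecules at PBE0-D3(BJ)/def2-SVP//B3LYP-D3(BJ)/def2-SVP in the gas phase. Then comes a 15.9 kcal/mol barrier in electronic energy above the separated molecules at M06-2X/6-311+G(d,p)//B3LYP-D3(BJ)/def2-SVP in the gas phase. The closing entry is a 22.3 kcal/mol barrier in electronic energy above the separated molecules at ωB97X-D/def2-TZVP//B3LYP-D3(BJ)/def2-SVP in the gas phase.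

What does the ring closure give back? I go through the levels once again. I find a reaction energy of -43.6 kcal/mol in electronic energy between the separate, relaxed molecules of the two sides at B3LYP-D3(BJ)/def2-SVP in the gas phase. Beside it stands a reaction energy of -31.4 kcal/mol in electronic energy between the separate, relaxed molecules of the two sides at B3LYP/6-31G(d)//B3LYP-D3(BJ)/def2-SVP in the gas phase. The next single point has a reaction energy of -52.2 kcal/mol in electronic energy between the separate, relaxed molecules of the two sides at PBE0-D3(BJ)/def2-SVP//B3LYP-D3(BJ)/def2-SVP in the gas phase. Then I write down a reaction energy of -47.1 kcal/mol in electronic energy between the separate, relaxed molecules of the two sides at M06-2X/6-311+G(d,p)//B3LYP-D3(BJ)/def2-SVP in the gas phase. The list closes with a reaction energy of -42.1 kcal/mol in electronic energy between the separate, relaxed molecules of the two sides at ωB97X-D/def2-TZVP//B3LYP-D3(BJ)/def2-SVP in the gas phase.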